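Start with what sits at the reacting atoms in `C[C:1]1=[CH:5][CH:8]=[C:10](c2ccc(Cl)cc2)[CH2:3][S:2](=O)(=O)[CH2:4]1>>C[C:1](/[CH:5]=[CH:8]\[C:10](c1ccc(Cl)cc1)=[CH2:3])=[CH2:4].O=[S:2]=O`. S2 bears two doubly bonded oxygens and has two carbon neighbours, the methylene carbons C3 and C4. C3 is joined to C10, which carries a para-chlorophenyl group, and C4 is joined to C1, which carries a methyl group.

As drawn, from left to right, this step is a cheletropic loss of sulfur dioxide from a 2,7-dihydrothiepine 1,1-dioxide to a hexa-1,3,5-triene whose middle double bond is cis along the chain.

The reactant `C[C:1]1=[CH:5][CH:8]=[C:10](c2ccc(Cl)cc2)[CH2:3][S:2](=O)(=O)[CH2:4]1` holds one ring of seven atoms; going round it gives S2, C3, C10, C8, C5, C1, C4. Inside that ring, C1 is doubly bonded to C5 and C8 is doubly bonded to C10, with a single bond between C5 and C8. C5 and C8 carry one hydrogen each. No atom has a formal charge as drawn, in the reactant or in either product.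

Two bonds break, C3-S2 and C4-S2, and both belong to this one step. No new sigma bond appears between heavy atoms anywhere in the drawing. The changes along the carbon skeleton are these: C3-C10 rises to a double bond, C5-C8 rises to a double bond, and C1-C4 rises to a double bond, while C8-C10 drops to a single bond and C1-C5 drops to a single bond.

What is new in `[CH2:4]=[C:1](C)/[CH:5]=[CH:8]\[C:10](=[CH2:3])c1ccc(Cl)cc1` is an open chain of six carbons with three double bonds, and C3 and C4 are now its methylene ends. S2 now bears its two oxygens alone, as `O=S=O`.

Both barriers count from the reactant at its lowest located minimum, at B3LYP-D3(BJ)/def2-SVP, with geometries and harmonic frequencies of that level, as an ideal gas at 298.15 K and 1 atm; in this class one molecule passes through the saddle point. From electronic to Gibbs free energy a barrier adds three changes: zero-point energy, thermal enthalpy, and entropy times minus the temperature. For this step the calculation gives 23.2 kcal/mol in electronic energy and 18.9 kcal/mol in free energy: its correction is -4.3 kcal/mol. Among 109 steps of this class the correction runs from -4.7 kcal/mol to -3.1 kcal/mol in four cases of five, with -4.0 kcal/mol as its median; the step told here lies inside that range. For a further step of the class: its electronic barrier less 4.0 kcal/mol, margin 0.9 kcal/mol: enough in at least four of five counted steps. On this step the rule predicts 19.2 kcal/mol, the calculation finds 18.9 kcal/mol, 0.3 kcal/mol away, inside the margin. With the geometries unchanged, a better level, ωB97M-V/def2-TZVP, gives this step an electronic barrier of 39.7 kcal/mol.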